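`Clc1cccc([C:8](=[O:9])[SiH3:1])c1`

Bonds to keep track of: Si1-O9 and Si1-C8, in `Clc1cccc([C:8](=[O:9])[SiH3:1])c1>>Clc1cccc([C:8][O:9][SiH3:1])c1`. As drawn, from left to right, this step is a 1,2-shift of silicon from carbon to oxygen in an acylsilane.

On the product side Si1-O9 is new, and Si1-C8 is gone. Silicon passes from C8 to O9, the atom right next door, and the two ends of the step hold the same atoms with no formal charge marked on either.

Reactant first. `[O:9]=[C:8]([SiH3:1])c1cccc(Cl)c1` is the acylsilane. C8 is a carbonyl carbon with three partners: O9 through a double bond, Si1 through a single bond, and one carbon of a benzene ring. That ring carries a chlorine meta to the carbon bearing C8. O9 is terminal here, bonded to C8 alone. Si1 has three hydrogens, and C8 is its fourth partner.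

Now the product. `[SiH3:1][O:9][C:8]c1cccc(Cl)c1` is a carbene with a silyloxy group on it. C8 has two partners as drawn, the ring carbon and O9, with no hydrogen on it. C8-O9 drops to a single bond. O9 is now bonded to two atoms, C8 and Si1, each through a single bond. The fourth partner of Si1 is oxygen.

One set of geometries, optimised at B3LYP-D3(BJ)/def2-SVP, serves both levels; each reaction energy is taken between the reactant and the product, each at its lowest located minimum; the comparison is of electronic energies in the gas phase. The reaction energy of this step is 25.6 kcal/mol at M06-2X/def2-TZVP, 26.3 kcal/mol at ωB97M-V/def2-TZVP; that is a shift of +0.7 kcal/mol. Among the 105 steps counted for this class, shifts run from +0.3 kcal/mol to +0.8 kcal/mol in eight cases of ten, with a median of +0.6 kcal/mol; this step is among those counted and lies inside that span. For a further step of this class, the estimate of the reaction energy at ωB97M-V/def2-TZVP is the value at M06-2X/def2-TZVP plus 0.6 kcal/mol, give or take 0.3 kcal/mol, as far as that span reaches from the median; such a margin covers the move from one level to the other and says nothing of the error left at the second. For this step the rule yields 25.6 kcal/mol plus 0.6 kcal/mol, that is 26.2 kcal/mol, against 26.3 kcal/mol at ωB97M-V/def2-TZVP, 0.1 kcal/mol away, inside the margin.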